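Question: for the addition `N[C:1]#[N:9].[OH:7][N:4]=[O:3]>>N/[C:1](=[N:9]/[H])[N+:4]([O-:3])=[O:7]`, what did a forecaster who saw only the structures say about the transition state and its barrier, and what does the calculation give?

On seeing the structures, the forecaster thought of an addition across the cyano group that would pass through a cyclic arrangement. As drawn, N4-C1 forms, N9-H7 forms and O7-H7 breaks, and the reacting atoms C1, N4, O7, H7 and N9 make up a ring of five atoms at the transition state. The forecaster reasoned that the attacking nitrogen would be a weak nucleophile, since its lone pair was mistakenly thought to be spread toward the terminal oxygen, when in fact it lies in the molecular plane and is not conjugated with the N=O pi bond. It reasoned further that the amino group on C1 should push electron density into the cyano group and should leave that carbon a poorer target for attack. The forecaster argued that the pi bond would have to give way before the new sigma bonds could pay back, so it expected a costly climb. For the hydrogen it expected a place roughly midway between O7 and N9, somewhat nearer to the oxygen, because the forecaster thought that the transfer would trail the making of the carbon-nitrogen bond. The geometry as a whole should, in the forecaster's view, stand balanced between the two ends of the path.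

Now the calculation, beginning with names: partner A is `[O:3]=[N:4][OH:7]`, which bears O3, N4, O7 and H7, and partner B is `[N:9]#[C:1]N`, which bears C1 and N9. The geometry comes before the energy. H7 starts on oxygen, with an O7-H7 distance of 0.99 Å at the reactant end of the path, and the optimised saddle point has an O7-H7 distance of 1.27 Å at the transition state. The forecast of 1.20 Å for O7-H7 came out 0.07 Å too short, which counts as a hit. On the other side of the same hydrogen stands N9, and there the saddle point shows an N9-H7 distance of 1.25 Å, against an N9-H7 distance of 1.02 Å at the product end of the path. For this second contact of H7, the blind forecast of 1.30 Å for N9-H7 at the transition state came out 0.05 Å too long, which counts as a hit. The heavy-atom contact has an N4-C1 distance of 2.11 Å, to be set beside an N4-C1 distance of 1.56 Å at the product end of the path.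

How far have the bonds come? A word on conventions is needed here: charges are IAO charges and bond orders are Wiberg bond orders in the IAO basis. By that measure O7-H7 has made 49% of its change in bond order at the transition state, and N9-H7 has made 47% of its change in bond order. For the carbon-nitrogen contact, N4-C1 has made 32% of its change in bond order. By this measure the hydrogen transfer leads the making of the carbon-nitrogen bond, so the guess that it would trail does not hold. On average the three forming and breaking bonds stand at 43% of their change in bond order. As to where the saddle point lies on the path, the blind forecast that the transition state would be central holds: the transition state is central.

What remains is the height of the saddle point, and for that the energies need their convention: barriers are counted from the separated molecules; unless something else is named they are given in electronic energy, in the gas phase, at B3LYP-D3(BJ)/def2-SVP. Splitting the energy between the two molecules, the computed structure asks for 39.6 kcal/mol of electronic energy to distort partner A into its transition-state shape at B3LYP-D3(BJ)/def2-SVP in the gas phase. The other molecule needs 4.9 kcal/mol of electronic energy to distort partner B into its transition-state shape at B3LYP-D3(BJ)/def2-SVP in the gas phase. Against both stands an electronic interaction energy of -37.1 kcal/mol between the two distorted partners at the transition state at B3LYP-D3(BJ)/def2-SVP in the gas phase. The climb itself comes out as a barrier of 7.4 kcal/mol in electronic energy above the separated molecules at B3LYP-D3(BJ)/def2-SVP in the gas phase. The blind forecast of 40.0 kcal/mol for the barrier in electronic energy above the separated molecules at B3LYP-D3(BJ)/def2-SVP in the gas phase came out 32.6 kcal/mol too high. On the same geometries the more reliable ωB97M-V/def2-TZVP gives this step a barrier of 17.4 kcal/mol.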